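In `C[Si](C)(C)CCC[S@H+:7][SiH2-:4]>>C[Si](C)(C)CCC[S:7][SiH3:4]`, the bond Si4-H7 has to be made and the bond S7-H7 has to be broken. On the left, S7 carries H7, a carbon of a three-carbon chain and Si4, with a positive formal charge on S7 and a negative one on Si4. On the right, both charges are gone, S7 has two bonds, and Si4 carries three hydrogens, the former H7 among them. The trimethylsilyl group at the other end of the chain stands unchanged on both sides.

The step drawn here, read from left to right, is a shift of a hydrogen from sulfur to silicon in the Lewis adduct of a silylene with a single thiol molecule, the second half of the insertion into the S-H bond, computed in the gas phase.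

On which structures do the energies rest? The saddle point and the minima on both sides were optimised at B3LYP-D3(BJ)/def2-SVP, and every other level in this text is a single point on those same structures. Here the level is B3LYP-D3(BJ)/def2-SVP in the gas phase, energies are told in electronic energy and a barrier is measured from the reactant at its lowest located minimum, save where something else is named.

Two questions are open. What does going to each other level do to the barrier for carrying H7 across? And how high is that barrier at each level?

The shifts settle the first question. Begin with the dispersion term alone: at B3LYP-D3(BJ)/def2-SVP, in electronic energy, the D3(BJ) dispersion term raises the barrier, counted from the reactant at its lowest located minimum, by 1.2 kcal/mol. Now change the basis set: with B3LYP-D3(BJ)/def2-SVP as the reference, B3LYP-D3(BJ)/6-31G(d)//B3LYP-D3(BJ)/def2-SVP gives a barrier, counted from the reactant at its lowest located minimum, that is 2.3 kcal/mol higher, in electronic energy in the gas phase. Two levels keep the basis set of the geometry's own level and change the functional. For the first of them, with B3LYP-D3(BJ)/def2-SVP as the reference, PBE0-D3(BJ)/def2-SVP//B3LYP-D3(BJ)/def2-SVP moves the barrier, counted from the reactant at its lowest located minimum, by no more than 0.6 kcal/mol, in electronic energy in the gas phase: the two values count as about the same. For the second, with B3LYP-D3(BJ)/def2-SVP as the reference, ωB97X-D/def2-SVP//B3LYP-D3(BJ)/def2-SVP gives a barrier, counted from the reactant at its lowest located minimum, that is 1.4 kcal/mol higher, in electronic energy in the gas phase. The last level differs in functional and basis set alike. There, with B3LYP-D3(BJ)/def2-SVP as the reference, ωB97M-V/def2-TZVP//B3LYP-D3(BJ)/def2-SVP gives a barrier, counted from the reactant at its lowest located minimum, that is 3.4 kcal/mol higher, in electronic energy in the gas phase.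

Now the barriers themselves, in the same order. The starting value is a barrier of 16.2 kcal/mol in electronic energy above the reactant at its lowest located minimum at B3LYP-D3(BJ)/def2-SVP in the gas phase. Next comes a barrier of 15.0 kcal/mol in electronic energy above the reactant at its lowest located minimum at B3LYP/def2-SVP//B3LYP-D3(BJ)/def2-SVP in the gas phase. The change of basis set brings a barrier of 18.5 kcal/mol in electronic energy above the reactant at its lowest located minimum at B3LYP-D3(BJ)/6-31G(d)//B3LYP-D3(BJ)/def2-SVP in the gas phase. The two changes of functional bring a barrier of 15.6 kcal/mol in electronic energy above the reactant at its lowest located minimum at PBE0-D3(BJ)/def2-SVP//B3LYP-D3(BJ)/def2-SVP in the gas phase and a barrier of 17.6 kcal/mol in electronic energy above the reactant at its lowest located minimum at ωB97X-D/def2-SVP//B3LYP-D3(BJ)/def2-SVP in the gas phase. The last level brings a barrier of 19.6 kcal/mol in electronic energy above the reactant at its lowest located minimum at ωB97M-V/def2-TZVP//B3LYP-D3(BJ)/def2-SVP in the gas phase.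

What separates the two ends of the path, the charged structure on the left and the neutral one on the right? The same levels answer in the same order. The starting value is a -43.3 kcal/mol reaction energy in electronic energy between the reactant and the product, each at its lowest located minimum at B3LYP-D3(BJ)/def2-SVP in the gas phase. Next comes a -42.5 kcal/mol reaction energy in electronic energy between the reactant and the product, each at its lowest located minimum at B3LYP/def2-SVP//B3LYP-D3(BJ)/def2-SVP in the gas phase. The change of basis set brings a -44.0 kcal/mol reaction energy in electronic energy between the reactant and the product, each at its lowest located minimum at B3LYP-D3(BJ)/6-31G(d)//B3LYP-D3(BJ)/def2-SVP in the gas phase. The two changes of functional bring a -44.1 kcal/mol reaction energy in electronic energy between the reactant and the product, each at its lowest located minimum at PBE0-D3(BJ)/def2-SVP//B3LYP-D3(BJ)/def2-SVP in the gas phase and a -45.8 kcal/mol reaction energy in electronic energy between the reactant and the product, each at its lowest located minimum at ωB97X-D/def2-SVP//B3LYP-D3(BJ)/def2-SVP in the gas phase. The last level brings a -44.3 kcal/mol reaction energy in electronic energy between the reactant and the product, each at its lowest located minimum at ωB97M-V/def2-TZVP//B3LYP-D3(BJ)/def2-SVP in the gas phase.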